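`O=[C:4]1[NH:2]C[CH:7]1O`

Let us start with the ring in which the bonds change: N2, C4, C7 and H7. At the saddle point these reacting atoms form a ring of four atoms, and every bond that changes lies between two of them. We draw the reactant `O=[C:4]1[NH:2]C[CH:7]1O`. C4 is the carbonyl carbon, bonded to N2 on one side and to C7 on the other. C7 carries the hydroxyl group and H7, and a methylene carbon links C7 to N2. The product is `O=[CH:4][C:7]1(O)C[NH:2]1`. To get there, N2-C4 breaks and C7-N2 forms, so the nitrogen leaves the carbonyl carbon and ends on its neighbour. Meanwhile C7-H7 breaks and C4-H7 forms, so the hydrogen goes the opposite way. In the drawn product C4 is an aldehyde carbon outside the ring, and N2, C7 and the methylene carbon make up a three-membered ring.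

The saddle point and the minima on both sides of it are optimised at B3LYP-D3(BJ)/def2-SVP, and all other levels are single points on those structures. Before any energy goes on the board we fix our convention: unless something else is named, an energy here is an electronic energy at B3LYP-D3(BJ)/def2-SVP in the gas phase, and a barrier is counted from the minimum at the reactant end of the path.

What do we want to know? How high is the barrier for this double swap? And how far does the number differ when we change the level?

We take the shifts one level at a time, beginning with the same functional without its dispersion term. There, in electronic energy in the gas phase, the change from B3LYP-D3(BJ)/def2-SVP to B3LYP/def2-SVP//B3LYP-D3(BJ)/def2-SVP moves the barrier, counted from the minimum at the reactant end of the path, by 0.1 kcal/mol, which counts as about the same. Next on the board is another functional with another basis set, where in electronic energy in the gas phase, the change from B3LYP-D3(BJ)/def2-SVP to M06-2X/def2-TZVP//B3LYP-D3(BJ)/def2-SVP moves the barrier, counted from the minimum at the reactant end of the path, by 0.8 kcal/mol, which counts as about the same. For the third level we write that in electronic energy in the gas phase, the change from B3LYP-D3(BJ)/def2-SVP to ωB97M-V/def2-TZVP//B3LYP-D3(BJ)/def2-SVP moves the barrier, counted from the minimum at the reactant end of the path, by 0.4 kcal/mol, which counts as about the same.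

Now the barriers themselves, in that order of levels: with the saddle point and the minima on both sides kept as optimised at B3LYP-D3(BJ)/def2-SVP, the barrier in electronic energy above the minimum at the reactant end of the path in the gas phase comes to 77.0 kcal/mol at B3LYP-D3(BJ)/def2-SVP, 77.1 kcal/mol at B3LYP/def2-SVP, 77.8 kcal/mol at M06-2X/def2-TZVP and 76.6 kcal/mol at ωB97M-V/def2-TZVP.

That leaves the two ends of the path. What does the product minimum cost relative to the reactant minimum? At the geometry's own level we obtain a reaction energy of 22.6 kcal/mol in electronic energy between the minima at the two ends of the path at B3LYP-D3(BJ)/def2-SVP in the gas phase. The single points then yield a reaction energy of 22.6 kcal/mol in electronic energy between the minima at the two ends of the path at B3LYP/def2-SVP//B3LYP-D3(BJ)/def2-SVP in the gas phase. After that we write down a reaction energy of 18.6 kcal/mol in electronic energy between the minima at the two ends of the path at M06-2X/def2-TZVP//B3LYP-D3(BJ)/def2-SVP in the gas phase. The remaining entry on the board is a reaction energy of 21.2 kcal/mol in electronic energy between the minima at the two ends of the path at ωB97M-V/def2-TZVP//B3LYP-D3(BJ)/def2-SVP in the gas phase.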